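Here is the problem as it is set. You are given the step `[H]/N=[CH:6]\[C:9](N)=[C:3]=N>>[H]/N=[CH:3]/[C:9](N)=[C:6]=N`, in which one hydrogen changes its carbon. How high is the barrier above the reactant, and what is the reaction energy? Bond orders (Wiberg, IAO basis) and IAO charges are ours, at B3LYP-D3(BJ)/def2-SVP on the geometries of the RGD1 data set. The saddle point and the energies are that set's own: electronic energies at B3LYP-D3/TZVP in the gas phase, each side as the set optimised it. The set assigned the saddle point to this reaction with a trained classifier, and it reports no path followed from it at a DFT level.

Look at the structures with me. In the reactant H6 sits on the imine carbon C6, and C9, which carries the amino group, is bonded to both C6 and C3. In the product the former H6 sits on C3. So C6-H6 breaks and C3-H6 forms, and with C9 between the two carbons the reacting atoms form a ring of four atoms at the transition state.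

What would you say without a computer? The forecaster reasoned that the two sides share one connectivity with the ends exchanged. It expected H6 to stand about equally distant from both carbons, with the forming bond the slightly longer one if either. The forecaster argued that the terminus at C3 would have to bend strongly and should pay for that in pi bonding. It thought that the angle at C9 would have to compress as well. The forecaster judged that the amino group and the nitrogen ends could ease this somewhat, and it expected a high barrier all the same.

Where is the hydrogen at the saddle point? The optimised structure shows C3-H6 at 1.44 Å and C6-H6 at 1.42 Å at the transition state. On the forming bond: the forecast of 1.46 Å for C3-H6 is 0.02 Å longer than the calculated value and counts as a hit. The forecast of 1.44 Å for C6-H6 is 0.02 Å longer than the calculated value and counts as a hit. How much bonding does each contact carry? You find C3-H6 with a bond order of 0.42 and C6-H6 with a bond order of 0.42.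

Now the energies. The calculation gives a barrier above the reactant that comes to 52.2 kcal/mol. As for that height, the blind forecast of 75.0 kcal/mol for the barrier lies 22.8 kcal/mol over the calculated value. The two sides are compared by a 0.0 kcal/mol reaction energy. For the way back you have a reverse barrier above the product that comes to 52.2 kcal/mol.

Answer: a barrier of 52.2 kcal/mol above the reactant at B3LYP-D3/TZVP; a reaction energy of 0.0 kcal/mol at B3LYP-D3/TZVP.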